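`Fc1c(F)c(F)c(/[CH:7]=[CH:8]\[CH2:4][SiH3:9])c(F)c1F`

A pentafluorophenyl group sits on C7 of the reactant `Fc1c(F)c(F)c(/[CH:7]=[CH:8]\[CH2:4][SiH3:9])c(F)c1F`, and C7 also carries one hydrogen. C7 is joined by a double bond to C8, which carries one hydrogen, and the double bond is drawn Z, with the aryl group and C4 on the same side. C4 is a methylene carbon bound to C8 on one side and to Si9 on the other. Si9 carries three hydrogens and has no carbon substituent besides C4. The aryl group is a six-membered ring in which five carbons each bear a fluorine and the sixth is the point of attachment. C7, C8 and C4 make up a three-carbon chain, with the aryl group at one end and the silyl group at the other.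

In the reaction the silyl group travels from one end of this chain to the other: Si9-C4 breaks and Si9-C7 forms in the same step. Within the chain, C4-C8 rises to a double bond and C8-C7 drops to a single bond. Every hydrogen stays on the atom that carries it in the reactant, and the ring keeps its five fluorines.

The product is the isomer `[CH2:4]=[CH:8][C@@H:7]([SiH3:9])c1c(F)c(F)c(F)c(F)c1F`. Its C7 is a saturated carbon with four different groups: the aryl group, the silyl group, a hydrogen and the vinyl group made up of C8 and C4. C7 is therefore a stereocentre, drawn with one definite configuration. C4 ends as a terminal methylene carbon with its two hydrogens, and C8 is the inner vinyl carbon with its one hydrogen. The aryl and silyl groups, at opposite ends of the chain in the reactant, now share C7.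

As drawn, this reaction is a 1,3-silyl shift of an allylsilane; a card of that class is counted over 33 such reactions that we have computed ourselves, each with a path that joins its two ends; all of them start from an (E)- or (Z)-3-substituted allylsilane with three hydrogens on silicon, an (E)-3-substituted allyldimethylsilane, or an (E)-crotylsilane with two hydrogens and an aryl or tert-butyl group on silicon; the same holds of this reaction, which is not one of them. The level is ωB97M-V/def2-TZVP//B3LYP-D3(BJ)/def2-SVP in the gas phase, the energies are electronic, and a barrier counts from the minimum at the reactant end of the path. The card's median barrier, 47.1 kcal/mol, serves as the estimate for this reaction; eight of ten of the card's barriers lie between 45.4 kcal/mol and 49.9 kcal/mol. The card's test on itself: each member is left out in turn and given the median of the others; the mean absolute error is 1.8 kcal/mol, and 76% of the estimates lie within two kcal/mol. Calculated, this reaction's barrier is 47.7 kcal/mol. Against the card's middle eight tenths this barrier lies inside the span. The estimate missed by 0.6 kcal/mol, too low; that is smaller than the card's mean error of 1.8 kcal/mol. At the saddle point, for Si9-C7 eight of ten of the card's reactions have 2.29 Å to 2.40 Å; their median, the estimate, is 2.36 Å, and the calculation gives 2.37 Å, 0.01 Å from it; for Si9-C4 eight of ten of the card's reactions have 2.33 Å to 2.49 Å; their median, the estimate, is 2.37 Å, and the calculation gives 2.42 Å, 0.05 Å from it. Judged by how far the bond changes have come, the transition state is central.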